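A: Read the drawing first: `CC(C)C/[CH:8]=[CH:4]/[CH2:6][O:3][C:1](C)=[NH:2]>>CC(C)C[C@H:8]([NH:2][C:1](C)=[O:3])[CH:4]=[CH2:6]`. C1 carries a methyl group and stands between O3 and N2. C6 is a methylene group on O3, and an isobutyl group sits on C8.

B: Which bonds must change?

A: N2-C8 forms and O3-C6 breaks. In the drawn structures, C4-C8 drops to a single bond and C6-C4 rises to a double bond. N2-C1 drops to a single bond and C1-O3 rises to a double bond. The reacting atoms form a ring of six atoms at the transition state, in a chair. The step drawn here, read from left to right, is a [3,3]-sigmatropic rearrangement of an allylic imidate to an amide (the Overman type).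

B: What would one expect of the climb from those structures?

A: The forecaster reasoned that a strong carbon-oxygen bond would be partly cleaved at the saddle point. It reasoned that the new carbon-nitrogen bond would be only partly made there. The forecaster thought the alkyl group on C8 would stabilise no developing charge. It thought the methyl group on C1 would bring the barrier no lower than the parent case.

B: And the energy of the whole step?

A: The forecaster argued that the change from imidate to amide would be strongly favourable. It expected the strong carbonyl bond to drive that. It expected the alkene's move from an internal to a terminal position to cost something. It concluded that the step would be clearly exothermic.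

B: Now the calculation. How high is the saddle point?

A: What follows is electronic energy at ωB97M-V/def2-TZVP on geometries from B3LYP-D3(BJ)/def2-SVP in the gas phase, with each barrier counted from the reactant at its lowest located minimum, wherever nothing else is named. The calculation finds a barrier that comes to 40.8 kcal/mol above the reactant at its lowest located minimum, in electronic energy at ωB97M-V/def2-TZVP//B3LYP-D3(BJ)/def2-SVP in the gas phase. The blind forecast of 30.0 kcal/mol for the barrier in electronic energy above the reactant at its lowest located minimum at ωB97M-V/def2-TZVP//B3LYP-D3(BJ)/def2-SVP in the gas phase lies 10.8 kcal/mol under the calculated value.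

B: Start from that bare electronic energy. What comes with zero-point energy?

A: With it the step has a barrier that comes to 39.5 kcal/mol above the reactant at its lowest located minimum, in electronic energy with zero-point energy at ωB97M-V/def2-TZVP//B3LYP-D3(BJ)/def2-SVP in the gas phase. With enthalpy the step shows a barrier that comes to 39.1 kcal/mol above the reactant at its lowest located minimum, in enthalpy at ωB97M-V/def2-TZVP//B3LYP-D3(BJ)/def2-SVP in the gas phase.

B: And free energy?

A: The harmonic treatment gives a barrier that comes to 40.8 kcal/mol above the reactant at its lowest located minimum, in free energy (harmonic, 1 atm) at ωB97M-V/def2-TZVP//B3LYP-D3(BJ)/def2-SVP in the gas phase.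

B: What do the low modes change?

A: In the treatment after Grimme, each vibration's entropy lies between that of a harmonic oscillator and that of a free rotor, the softer the vibration the closer to the rotor, while zero-point energy and enthalpy stay harmonic. That treatment gives a barrier that comes to 40.3 kcal/mol above the reactant at its lowest located minimum, in free energy (low modes after Grimme, 1 atm) at ωB97M-V/def2-TZVP//B3LYP-D3(BJ)/def2-SVP in the gas phase.

B: The standard state?

A: For the harmonic case the switch brings a barrier that comes to 40.8 kcal/mol above the reactant at its lowest located minimum, in free energy (harmonic, 1 M) at ωB97M-V/def2-TZVP//B3LYP-D3(BJ)/def2-SVP in the gas phase. For the low-mode case it brings a barrier that comes to 40.3 kcal/mol above the reactant at its lowest located minimum, in free energy (low modes after Grimme, 1 M) at ωB97M-V/def2-TZVP//B3LYP-D3(BJ)/def2-SVP in the gas phase.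

B: What about other levels on the same geometries?

A: Keeping the structures of the saddle point and of the minima on both sides as B3LYP-D3(BJ)/def2-SVP gave them, the barrier in electronic energy above the reactant at its lowest located minimum in the gas phase is 36.1 kcal/mol at B3LYP-D3(BJ)/def2-SVP, 38.3 kcal/mol at B3LYP/6-31G(d), 43.0 kcal/mol at M06-2X/def2-TZVP, 39.5 kcal/mol at PBE0-D3(BJ)/def2-SVP and 40.8 kcal/mol at ωB97M-V/def2-TZVP.

B: Against the geometry's own level, what are the shifts?

A: First, going from B3LYP-D3(BJ)/def2-SVP to B3LYP/6-31G(d)//B3LYP-D3(BJ)/def2-SVP, in electronic energy in the gas phase, raises the barrier, counted from the reactant at its lowest located minimum, by 2.2 kcal/mol. Next, going from B3LYP-D3(BJ)/def2-SVP to PBE0-D3(BJ)/def2-SVP//B3LYP-D3(BJ)/def2-SVP, in electronic energy in the gas phase, raises the barrier, counted from the reactant at its lowest located minimum, by 3.4 kcal/mol. Then, going from B3LYP-D3(BJ)/def2-SVP to M06-2X/def2-TZVP//B3LYP-D3(BJ)/def2-SVP, in electronic energy in the gas phase, raises the barrier, counted from the reactant at its lowest located minimum, by 6.9 kcal/mol.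

B: Where does the step lead?

A: Its two ends show a reaction energy that comes to -12.9 kcal/mol between the minima at the two ends of the path, in electronic energy at ωB97M-V/def2-TZVP//B3LYP-D3(BJ)/def2-SVP in the gas phase. The same ends show a reaction energy that comes to -14.5 kcal/mol between the minima at the two ends of the path, in electronic energy at B3LYP-D3(BJ)/def2-SVP in the gas phase. Beside these stands a reaction energy that comes to -15.7 kcal/mol between the reactant and the product, each at its lowest located minimum, in electronic energy at ωB97M-V/def2-TZVP//B3LYP-D3(BJ)/def2-SVP in the gas phase. The blind forecast of -14.0 kcal/mol for the reaction energy in electronic energy between the reactant and the product, each at its lowest located minimum at ωB97M-V/def2-TZVP//B3LYP-D3(BJ)/def2-SVP in the gas phase lies 1.7 kcal/mol over the calculated value and counts as a hit.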